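`C1CC1[C@@H:8]1[CH:5]=[CH:3][CH2:1][N:2]=[N:9]1`

Two bonds have to be broken, C8-N9 and C1-N2, and every other change is a change of bond order among atoms that are already joined. N2-N9 rises to a triple bond, which gives us the nitrogen molecule `N#N`. C8-C5 rises to a double bond, C3-C1 rises to a double bond, and C5-C3 drops to a single bond. Let us write the whole step on the board: `C1CC1[C@@H:8]1[CH:5]=[CH:3][CH2:1][N:2]=[N:9]1>>C1CC1/[CH:8]=[CH:5]/[CH:3]=[CH2:1].[N:9]#[N:2]`. We start from `[CH:3]1=[CH:5][C@@H:8](C2CC2)[N:9]=[N:2][CH2:1]1`, a six-membered ring of C8, C5, C3, C1, N2 and N9, with the cyclopropyl group on C8. We end with the diene `[CH2:1]=[CH:3]/[CH:5]=[CH:8]/C1CC1`, which still carries that cyclopropyl group on C8.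

We have one saddle point for this step, and its geometry was found at B3LYP-D3(BJ)/def2-SVP, as were the minima on both sides. Every other level we discuss today is a single point on those geometries. Two questions stand open. How high is the barrier at each of these levels? And how far apart do the numbers lie from one level to the next?

Unless something else is named, an energy here is an electronic energy at B3LYP-D3(BJ)/def2-SVP in the gas phase, and a barrier is counted from the reactant at its lowest located minimum. Here the calculation gives a 7.7 kcal/mol barrier in electronic energy above the reactant at its lowest located minimum at B3LYP-D3(BJ)/def2-SVP in the gas phase. Now we go along the board, one entry at a time. The first entry comes to a 7.5 kcal/mol barrier in electronic energy above the reactant at its lowest located minimum at B3LYP/def2-SVP//B3LYP-D3(BJ)/def2-SVP in the gas phase. With a different basis set we write down a 6.7 kcal/mol barrier in electronic energy above the reactant at its lowest located minimum at B3LYP/6-31G(d)//B3LYP-D3(BJ)/def2-SVP in the gas phase. The next entry brings a 13.1 kcal/mol barrier in electronic energy above the reactant at its lowest located minimum at ωB97X-D/def2-SVP//B3LYP-D3(BJ)/def2-SVP in the gas phase. The remaining one comes to an 11.2 kcal/mol barrier in electronic energy above the reactant at its lowest located minimum at ωB97M-V/def2-TZVP//B3LYP-D3(BJ)/def2-SVP in the gas phase.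

What about the two sides of the arrow? For the optimised structures themselves the calculation has a -35.0 kcal/mol reaction energy in electronic energy between the separate, relaxed molecules of the two sides at B3LYP-D3(BJ)/def2-SVP in the gas phase. In the same order as before, the row begins with a -40.0 kcal/mol reaction energy in electronic energy between the separate, relaxed molecules of the two sides at B3LYP/def2-SVP//B3LYP-D3(BJ)/def2-SVP in the gas phase. Beside it we put a -38.8 kcal/mol reaction energy in electronic energy between the separate, relaxed molecules of the two sides at B3LYP/6-31G(d)//B3LYP-D3(BJ)/def2-SVP in the gas phase. Then comes a -31.8 kcal/mol reaction energy in electronic energy between the separate, relaxed molecules of the two sides at ωB97X-D/def2-SVP//B3LYP-D3(BJ)/def2-SVP in the gas phase. The board closes this row with a -38.4 kcal/mol reaction energy in electronic energy between the separate, relaxed molecules of the two sides at ωB97M-V/def2-TZVP//B3LYP-D3(BJ)/def2-SVP in the gas phase.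

Now we return to the barriers and take the differences, level by level, in the order we have used. At B3LYP-D3(BJ)/def2-SVP, in electronic energy, the D3(BJ) dispersion term moves the barrier, counted from the reactant at its lowest located minimum, by 0.2 kcal/mol, which counts as about the same. On the basis set, set against B3LYP-D3(BJ)/def2-SVP, B3LYP/6-31G(d)//B3LYP-D3(BJ)/def2-SVP moves the barrier, counted from the reactant at its lowest located minimum, by 1.0 kcal/mol, which counts as about the same, both in electronic energy in the gas phase (this shift includes the effect of dropping the dispersion correction). Moving along the board, set against B3LYP-D3(BJ)/def2-SVP, ωB97X-D/def2-SVP//B3LYP-D3(BJ)/def2-SVP raises the barrier, counted from the reactant at its lowest located minimum, by 5.5 kcal/mol, both in electronic energy in the gas phase. Finally, set against B3LYP-D3(BJ)/def2-SVP, ωB97M-V/def2-TZVP//B3LYP-D3(BJ)/def2-SVP raises the barrier, counted from the reactant at its lowest located minimum, by 3.6 kcal/mol, both in electronic energy in the gas phase.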